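`Fc1ccc([C@@H:1]2[CH2:6][CH:3]=[N:7]2)cc1>>Fc1ccc(/[CH:1]=[N:7]/[CH:3]=[CH2:6])cc1`

`c1coc([C@@H:1]2[N:7]=[CH:3][CH2:6]2)n1>>c1coc(/[CH:1]=[N:7]/[CH:3]=[CH2:6])n1`

Taken from left to right as drawn, the one reaction is a four-electron ring opening of a 1-azetine and so is the other.

The single change between the two reactions is the group on C1: a 4-fluorophenyl group in the 4-fluorophenyl member, an oxazol-2-yl group in the oxazol-2-yl member. On the left-hand side of each reaction stands a four-membered ring of C1, C6, C3 and N7, with its double bond between C3 and N7. On the right-hand side stands an open chain that runs C1, N7, C3, C6, with a methylene end at C6. The same bonds change in both members. C6-C1 breaks, and the ring is gone with it. N7-C1 rises to a double bond, C6-C3 rises to a double bond, and C3-N7 drops to a single bond. The changed group sits directly on C1, an atom whose bonds change, on both sides: on the left-hand side C1 is a ring carbon and a stereocentre bonded to C6 and N7, and on the right-hand side it is the carbon end of the double bond to N7. In the 4-fluorophenyl member the fluorine stands on the ring carbon para to the one bonded to C1. In the oxazol-2-yl member C1 is bonded to the ring carbon that stands between the ring nitrogen and the ring oxygen.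

Both reaction energies are defined alike: the difference between the reactant and the product, each at its lowest located minimum, with the left-hand side subtracted; only the kind of energy changes; level and medium stay B3LYP-D3(BJ)/def2-SVP and the gas phase; lower means more negative or less positive, and a lower member is named only where the two differ by more than 1.0 kcal/mol; reactants and products keep the structures optimised at B3LYP-D3(BJ)/def2-SVP, where their harmonic frequencies are computed as well; free energy is meant at 298.15 K, with each molecule as an ideal gas at 1 atm. For the reaction energy in electronic energy the calculation returns -16.2 kcal/mol for the 4-fluorophenyl member and -13.3 kcal/mol for the oxazol-2-yl member; the difference comes to 2.9 kcal/mol, and the lower value belongs to the 4-fluorophenyl member. The reaction energies in free energy are -17.0 kcal/mol (the 4-fluorophenyl member) and -14.5 kcal/mol (the oxazol-2-yl member); the 4-fluorophenyl member's reaction energy is the lower of the two, by 2.5 kcal/mol. The oxazol-2-yl member's reaction energy less the 4-fluorophenyl member's equals the energy of an exchange on paper, in which the oxazol-2-yl member's reaction runs forwards and the 4-fluorophenyl member's backwards. The step from electronic energy to free energy changes the reaction energy of the 4-fluorophenyl member by -0.8 kcal/mol and that of the oxazol-2-yl member by -1.2 kcal/mol; the difference reads +2.9 kcal/mol in electronic energy and +2.5 kcal/mol in free energy and so changes by 0.4 kcal/mol. For this class the count runs over 313 pairs, which draw on 264 reactions: one reaction energy shifts by 1.5 kcal/mol and a pair's difference by 0.4 kcal/mol (median sizes); in eight pairs out of ten the difference changes by 1.0 kcal/mol at most; of 232 pairs with a lower member in electronic energy, that member is still the lower in free energy in 198, the other one in none, and the call is too close in 34; that count includes this pair. Given a further pair from this class, estimate the difference in free energy by the one in electronic energy; eight times out of ten the two lie within 1.0 kcal/mol; the lower member stays the lower in 198 of 232 pairs that can be ranked; the 0.4 kcal/mol of a difference compares with 1.5 kcal/mol for a reaction energy on its own: at least double; agreement between the two settings is counted; the accuracy of the harmonic treatment is a separate matter. In this pair the difference changes by 0.4 kcal/mol, within the rule's 1.0 kcal/mol; the ranking is the same both times: the 4-fluorophenyl member lies lower in electronic energy and in free energy.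

How often such an estimate holds was counted on some computed cases of the class; for further cases it may hold less often.

With the geometries unchanged, a better level, ωB97M-V/def2-TZVP, gives electronic reaction energies of -9.6 kcal/mol for the 4-fluorophenyl member and -6.2 kcal/mol for the oxazol-2-yl member.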